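`CC(C)(C)[C:4]#[N+:5][CH-:9]/[CH:1]=[CH:3]/C`

Which bonds have to be made and broken among C4, C3, C1 and C9 in `CC(C)(C)[C:4]#[N+:5][CH-:9]/[CH:1]=[CH:3]/C>>CC(C)(C)[C:4]1=[N:5][CH:9]=[CH:1][C@@H:3]1C`?

The step drawn here, read from left to right, is a 1,5-electrocyclisation of a C-vinyl nitrile ylide.

What is the reactant? It is an open chain, neutral overall, with a formal plus charge on N5 and a formal minus charge on C9. C4 carries a tert-butyl group and is triply bonded to N5. N5 is joined to C9, which bears one hydrogen and is joined to C1. C1 bears one hydrogen and shares a double bond, drawn trans, with C3, and C3 bears a methyl group and one hydrogen.

What changes in the drawing? C4-C3 forms, and no bond breaks outright. C1-C3 drops to a single bond. C9-C1 rises to a double bond. The triple bond at C4 becomes a double bond to N5, and both formal charges are gone.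

What is new in the product? A five-membered ring of C4, N5, C9, C1 and C3 now stands, and C3 is a saturated stereocentre bonded to C4.

Harmonic frequencies, geometries and energies all come from B3LYP-D3(BJ)/def2-SVP, gas phase; both barriers are heights above the reactant at its lowest located minimum; throughout this class one molecule passes through the saddle point. The zero-point energy is the vibrational energy left at absolute zero; the saddle point's share less the starting point's is added to the electronic barrier. This step's barrier: 12.8 kcal/mol in electronic energy, 12.6 kcal/mol with zero-point energy; the correction is -0.2 kcal/mol. Four in five of 145 counted steps of the class show a correction from -0.6 kcal/mol to -0.2 kcal/mol, median -0.4 kcal/mol; this step's correction lies at the upper end of that range. The rule to carry over: electronic barrier less 0.4 kcal/mol gives the barrier with zero-point energy, within 0.2 kcal/mol for at least four in five counted steps. Applied here the rule yields 12.4 kcal/mol, the calculation 12.6 kcal/mol; that leaves 0.2 kcal/mol, which is inside the margin.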